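`Fc1c(F)c(F)c([C:5]#[N+:8][CH2-:3])c(F)c1F.CN(C)[C:9]#[N:7]`

Read as drawn, one molecule carries a pentafluorophenyl ring on C5; C5 is triply bonded to N8, which bears a formal positive charge, and N8 is joined to C3, a methylene end with a formal negative charge. The other molecule has a dimethylamino group on C9, and C9 is triply bonded to the terminal nitrogen N7. The step is drawn as `Fc1c(F)c(F)c([C:5]#[N+:8][CH2-:3])c(F)c1F.CN(C)[C:9]#[N:7]>>CN(C)[C:9]1=[N:7][CH2:3][N:8]=[C:5]1c1c(F)c(F)c(F)c(F)c1F`. The step drawn here, read from left to right, is a 1,3-dipolar cycloaddition of a nitrile ylide to a cyano group. Two bonds form, C5-C9 and C3-N7. The product as drawn holds a five-membered ring, with the pentafluorophenyl ring and the dimethylamino group each attached to one of its carbons.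

How high is the saddle point between these two ends? From which starting point is that height counted, and what becomes of it when the method or the medium is changed?

The level is ωB97M-V/def2-TZVP//B3LYP-D3(BJ)/def2-SVP in the gas phase, the energies are given in electronic energy and a barrier is counted from the separated molecules, unless something else is named. For this saddle point the calculation arrives at a barrier that comes to 7.7 kcal/mol in electronic energy above the separated molecules at ωB97M-V/def2-TZVP//B3LYP-D3(BJ)/def2-SVP in the gas phase.

The two molecules also form a complex, and its minimum offers a second zero. The same saddle point then carries a barrier that comes to 15.7 kcal/mol in electronic energy above the complex of the two partners at ωB97M-V/def2-TZVP//B3LYP-D3(BJ)/def2-SVP in the gas phase. The distance between the two zeros can also be read at the level of the geometries. Counted from the complex of the two partners the barrier in electronic energy at B3LYP-D3(BJ)/def2-SVP in the gas phase is 11.0 kcal/mol higher than counted from the separated molecules. Keep basis-set superposition in mind: with a double-zeta basis, partners that sit close use each other's basis functions, so the complex and the saddle point both come out a few kcal/mol too low relative to the separated molecules.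

What do the same structures give at other levels of theory? The geometries stay fixed in this comparison. The barrier in electronic energy above the separated molecules in the gas phase, always with the saddle point and the minima on both sides as optimised at B3LYP-D3(BJ)/def2-SVP, comes to 5.4 kcal/mol at B3LYP-D3(BJ)/def2-SVP, 7.2 kcal/mol at M06-2X/6-31G(d), 9.2 kcal/mol at M06-2X/def2-TZVP and 7.7 kcal/mol at ωB97M-V/def2-TZVP. Each entry can be set beside the level of the geometries. Set against B3LYP-D3(BJ)/def2-SVP, M06-2X/6-31G(d)//B3LYP-D3(BJ)/def2-SVP raises the barrier, counted from the separated molecules, by 1.8 kcal/mol; both barriers are in electronic energy in the gas phase. Likewise, set against B3LYP-D3(BJ)/def2-SVP, M06-2X/def2-TZVP//B3LYP-D3(BJ)/def2-SVP raises the barrier, counted from the separated molecules, by 3.8 kcal/mol; both barriers are in electronic energy in the gas phase.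

The continuum media come last. At B3LYP-D3(BJ)/def2-SVP, in electronic energy, a conductor-like polarizable continuum model of toluene in place of the gas phase raises the barrier, counted from the separated molecules, by 2.3 kcal/mol. Beside it, at B3LYP-D3(BJ)/def2-SVP, in electronic energy, the SMD (solvation model based on density) continuum model of toluene in place of the gas phase raises the barrier, counted from the separated molecules, by 3.9 kcal/mol. Turning to the second solvent, at B3LYP-D3(BJ)/def2-SVP, in electronic energy, a conductor-like polarizable continuum model of acetonitrile in place of the gas phase raises the barrier, counted from the separated molecules, by 4.3 kcal/mol. Next to that, at B3LYP-D3(BJ)/def2-SVP, in electronic energy, the SMD (solvation model based on density) continuum model of acetonitrile in place of the gas phase raises the barrier, counted from the separated molecules, by 5.6 kcal/mol.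

Where does the step lead once the ring has closed? The path has a reaction energy of -55.8 kcal/mol in electronic energy between the minima at the two ends of the path at B3LYP-D3(BJ)/def2-SVP in the gas phase. The calculation also reaches a reaction energy of -62.3 kcal/mol in electronic energy between the minima at the two ends of the path at ωB97M-V/def2-TZVP//B3LYP-D3(BJ)/def2-SVP in the gas phase.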